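Two bonds have to be made and one broken in `C[N:4]=[C:3]=O.C[CH2:6][N:7]=O>>C[N:4]([C:3](=O)[CH2:6]C)[N:7]=O`. C6-C3 forms. N7-N4 forms. C6-N7 breaks. The steps of one class all share one pattern of changing bonds between the same elements; in this step a carbon-carbon bond forms, a nitrogen-nitrogen bond forms, a carbon-nitrogen bond breaks and a carbon-nitrogen double bond becomes a single bond; the members are steps that start from two molecules, taken from a public data set and computed anew. For the class it counts which bonds change and which of them share an atom, nothing else in the molecules; no member has more than 10 non-hydrogen atoms.

What are the two molecules? The one on the left is methyl isocyanate: N4 bears a methyl group and a double bond to C3, and C3 carries a double bond to oxygen as well. The other is nitrosoethane: C6 is a methylene carbon with a methyl group, two hydrogens and its bond to N7, and N7 is double-bonded to oxygen.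

Which ends of the two molecules meet? The methylene carbon C6 meets the carbon C3 of the isocyanate, the nitroso nitrogen N7 meets N4, and N4-C3 drops to a single bond. At the saddle point C3, N4, N7 and C6 stand in a ring of four atoms.

What is new in the product? It is an amide: C3 now bears the ethyl group through C6, and N4 now bears the nitroso group through N7, beside its methyl group and C3.

On geometries from B3LYP-D3(BJ)/def2-SVP throughout: electronic energies in the gas phase, with barriers from the separated molecules.

+11.9 kcal/mol: by so much this step's barrier moves from B3LYP-D3(BJ)/def2-SVP, 49.6 kcal/mol, to ωB97M-V/def2-TZVP, 61.5 kcal/mol. Among the 44 steps of its class computed alike the median move is +6.7 kcal/mol; between +4.8 kcal/mol and +9.7 kcal/mol lie eight of ten: this step lies over the upper end of that span. Take the barrier at B3LYP-D3(BJ)/def2-SVP of a next step computed alike and add the median of its class; the barrier at ωB97M-V/def2-TZVP should lie within 3.0 kcal/mol of that: in the class itself that held for eight of ten or more of the steps. With nothing added this step's barriers at B3LYP-D3(BJ)/def2-SVP and at ωB97M-V/def2-TZVP lie 11.9 kcal/mol apart; the class's median added gives a sum of 56.3 kcal/mol, 5.2 kcal/mol away: outside the allowance. The 44 steps counted include this step.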